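`c1ccc([C:4]#[N+:1][N-:8][C:6](c2ccco2)=[O:3])cc1`

Which bonds have to be made and broken among C4, O3, C6, N8 and N1 in `c1ccc([C:4]#[N+:1][N-:8][C:6](c2ccco2)=[O:3])cc1>>c1ccc(-[c:4]2[o:3][c:6](-c3ccco3)[n:8][n:1]2)cc1`?

As drawn, from left to right, this step is a ring closure of an N-acyl nitrile imine to a 1,3,4-oxadiazole.

What is new, and what is gone? C4-O3 closes as the one new bond on the product side, and no bond is gone between any two labelled atoms. C6-O3, the carbonyl bond of the reactant, drops to a single bond. N8-C6, a single bond in the reactant, rises to a double bond. C4-N1 is drawn as a triple bond in the reactant and stands as a ring bond in the product.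

What is the molecule on the left? It is an open chain, the nitrile imine, with the atoms in the sequence C4, N1, N8, C6, O3. N1 carries a formal positive charge and N8 a formal negative charge, and the molecule as a whole is neutral.

What is the molecule on the right? It is the oxadiazole, which carries no formal charges. Its central ring has five members, two of them nitrogen, two carbon and one oxygen.

What sits at the reacting atoms? C4 carries a phenyl group. In the reactant its only other neighbour is N1, and in the product it has O3 as a third neighbour. O3 has C6 as its only neighbour in the reactant, and in the product it stands between C6 and C4. C6 carries a furan ring, joined through the ring carbon next to the furan oxygen.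

Reaction energies are differences between the reactant and the product, each at its lowest located minimum; both levels are run on one set of geometries, from B3LYP-D3(BJ)/def2-SVP; all energies are electronic energies in the gas phase. For this step the calculation gives a reaction energy of -31.2 kcal/mol at B3LYP-D3(BJ)/def2-SVP and of -30.1 kcal/mol at B3LYP-D3(BJ)/def2-TZVP; the shift is +1.1 kcal/mol. In this class, with 134 steps counted, the shift has a median of +0.9 kcal/mol, eight of ten from +0.1 kcal/mol to +1.4 kcal/mol; this step is among those counted and lies inside that span. For a further step in this class, add 0.9 kcal/mol to its reaction energy at B3LYP-D3(BJ)/def2-SVP to estimate the one at B3LYP-D3(BJ)/def2-TZVP, allowing 0.8 kcal/mol, that span's farthest reach from its median; the margin tells how well the one level can stand in for the other in this class, not how accurate either is. This step by the rule: -31.2 kcal/mol plus 0.9 kcal/mol comes to -30.3 kcal/mol, where B3LYP-D3(BJ)/def2-TZVP gives -30.1 kcal/mol, a gap of 0.2 kcal/mol, inside the margin. On the same geometries the more reliable ωB97M-V/def2-TZVP gives this step a reaction energy of -39.7 kcal/mol.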